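Student: How high is the barrier when the carboxyl carbon of `NC(=O)C(O)(O)C(=O)O` moves from carbon to the amide oxygen, and what does the transition state look like?

Let us begin with what a forecaster could see when asked just this, and what was hidden. It had the two drawn structures, `N[C:4](=[O:3])[C:6](O)(O)[C:7](=O)O` and `N[C:4]([O:3][C:7](=O)O)=[C:6](O)O`, the list of bonds that change, and the method to be applied. It had no energy, no length and no bond order from the calculation.

The drawing itself is quickly read. C7 is the carbon of the acid group and is bonded to C6, which bears two hydroxyl groups. C6 is joined to the amide carbon C4, and C4 carries O3 and the amino group. In the product C7 sits on O3. So C7-O3 forms and C6-C7 breaks, while C6-C4 rises to a double bond and C4-O3 drops to a single bond. The reacting atoms C4, O3, C7 and C6 close a ring of four atoms at the transition state.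

From there the forecaster reasoned as follows. It thought that a shift through a ring of four heavy atoms should be costly in itself, because the orbitals would overlap poorly in that arrangement. The hydroxyl groups on C6 and the amino group on C4 were expected to help somewhat, so that the carbon end of the breaking bond would be spared the fate of a bare carbanion. The forecaster judged the product to be the poorer structure, and it expected the step to cost energy overall. An energy-consuming step, it argued, should have a transition state that comes late and looks like the product. The old bond to carbon should then be well stretched, and the new bond to oxygen was expected to be fairly short already. Weighing the price of the four-membered arrangement against the help of the substituents, the forecaster guessed its barrier.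

Now to the calculation, geometry first. The optimised saddle point, which has a single imaginary frequency of 548i cm-1, shows C7-O3 at 1.71 Å at the transition state. For the bond to oxygen, the forecast of 1.85 Å for C7-O3 is 0.14 Å longer than the calculated value and counts as a hit. The bond that is given up started as C6-C7 at 1.56 Å at the reactant end of the path, and the saddle point has C6-C7 at 2.24 Å at the transition state. The forecast of 2.05 Å for C6-C7 is 0.19 Å shorter than the calculated value.

How far have the two bonds come by that point? A word on the measure is needed here: the bond orders are of Wiberg's kind, in the IAO basis and the charges are IAO charges, at B3LYP-D3(BJ)/def2-SVP. By that measure C7-O3 has made 48% of its change in bond order at the transition state, and C6-C7 has made 68% of its change in bond order. Over the pair, on average the two forming and breaking bonds stand at 58% of their change in bond order. As to where the saddle point lies along the path, the blind forecast that the transition state would be late does not hold: the transition state is central.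

What remains is your question about the height, and it needs a convention: what follows is electronic energy at M06-2X/def2-TZVP on geometries from B3LYP-D3(BJ)/def2-SVP in the gas phase wherever nothing else is named, with each barrier counted from the minimum at the reactant end of the path. Between its two ends the path has a reaction energy in electronic energy between the minima at the two ends of the path at M06-2X/def2-TZVP//B3LYP-D3(BJ)/def2-SVP in the gas phase that comes to 22.0 kcal/mol. The climb to the four-membered saddle point is a barrier in electronic energy above the minimum at the reactant end of the path at M06-2X/def2-TZVP//B3LYP-D3(BJ)/def2-SVP in the gas phase that comes to 74.9 kcal/mol. Concerning that height, the blind forecast of 42.0 kcal/mol for the barrier in electronic energy above the minimum at the reactant end of the path at M06-2X/def2-TZVP//B3LYP-D3(BJ)/def2-SVP in the gas phase lies 32.9 kcal/mol under the calculated value.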